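Exam question: for the step `C[NH:7][CH:9](C)[CH:3]=[O:8].[OH2:2]>>C[NH:7][CH:3]([OH:8])[CH:9](C)[OH:2]`, how high is the barrier at each level of theory applied to its saddle point, and by how much does each differ from the level of the geometry?

At the saddle point the bonds change in a ring of six atoms: C3, N7, C9, O2, H2 and O8. In the aldehyde, C9 carries N7, a methyl group and C3, and C3 carries the doubly bonded O8. In the product, C3 carries N7, O8 and C9, while C9 carries O2. Three bonds form and two break. C9-N7 breaks and C3-N7 forms, so N7 passes from one carbon to its neighbour. O2-H2 breaks, O8-H2 forms and C9-O2 forms, so the water molecule gives its hydrogen to O8 and its oxygen to C9. C3-O8 drops to a single bond.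

The saddle point and the minima on both sides were optimised at B3LYP-D3(BJ)/def2-SVP in the gas phase, and every other level is a single point on those geometries. What does each level give for this saddle point, and what does the dispersion term contribute?

Unless something else is named, an energy here is an electronic energy at B3LYP-D3(BJ)/def2-SVP in the gas phase, and a barrier is counted from the separated molecules. For the optimised saddle point the calculation gives a 45.6 kcal/mol barrier in electronic energy above the separated molecules at B3LYP-D3(BJ)/def2-SVP in the gas phase. The next level keeps the basis set and omits the dispersion term, and its single point yields a 48.6 kcal/mol barrier in electronic energy above the separated molecules at B3LYP/def2-SVP//B3LYP-D3(BJ)/def2-SVP in the gas phase. One further single point, with another functional and another basis set, comes to a 53.4 kcal/mol barrier in electronic energy above the separated molecules at M06-2X/def2-TZVP//B3LYP-D3(BJ)/def2-SVP in the gas phase.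

Now the shifts, in the same order of levels. What does the dispersion term do to the barrier? At B3LYP-D3(BJ)/def2-SVP, in electronic energy, the D3(BJ) dispersion term lowers the barrier, counted from the separated molecules, by 3.0 kcal/mol. And what separates the last level from the geometry's own? In electronic energy in the gas phase, the change from B3LYP-D3(BJ)/def2-SVP to M06-2X/def2-TZVP//B3LYP-D3(BJ)/def2-SVP raises the barrier, counted from the separated molecules, by 7.8 kcal/mol.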